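Which bonds have to be made and which broken? The atom labels in this reaction name them: `C[C@H]1C[O:8][C@@H:5]([CH3:6])[O:3]1>>C[C@H]1C[O+:8]=[C-:5][O:3]1.[CH4:6]`. In this step, as in every member of its class, a carbon-hydrogen bond forms, a carbon-carbon bond breaks, a carbon-hydrogen bond breaks and a carbon-oxygen single bond becomes a double bond; the members are steps that start from one molecule, all from two public data sets and recomputed here. For the class it counts which bonds change and which of them share an atom, nothing else in the molecule; no member has more than 10 non-hydrogen atoms.

What is the reactant? It is a dioxolane with two methyl groups: a five-membered ring of three carbons and two oxygens, O3 and O8. C5 stands between these two oxygens and carries H5 and the methyl group of C6. The second methyl group sits on the ring carbon bonded to O3, and a ring methylene links that carbon to O8.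

What happens at C5? Both of its bonds to atoms outside the ring are cut: C5-H5 breaks and C5-C6 breaks. The new bond C6-H5 forms, and the methyl group of C6 leaves with H5 as methane.

What is new in the ring product? O8-C5 rises to a double bond. O8 now carries a formal positive charge, and C5 carries a formal negative charge and is bonded to O3 and O8 alone.

What shape do the reacting atoms take at the saddle point? Three of the five named atoms form a ring there, and the other two lie outside it.

The two barriers are taken from the minimum at the reactant end of the path; one level serves throughout, B3LYP-D3(BJ)/def2-SVP in the gas phase, for geometries and harmonic frequencies too; in this class one molecule passes through the saddle point. Vibrations keep half a quantum each even at absolute zero: the zero-point energy; its change on the way to the saddle point goes into the barrier. For this step the calculation gives 79.9 kcal/mol in electronic energy and 75.2 kcal/mol with zero-point energy: its correction is -4.7 kcal/mol. Over 199 counted steps of the class: a median correction of -4.3 kcal/mol, -5.3 kcal/mol to -3.2 kcal/mol for four in five; this step's correction lies inside that range. With only the electronic barrier of a further step in hand: take off 4.3 kcal/mol, keep 1.1 kcal/mol as margin; at least four of five counted steps lay inside. The rule's answer for this step is 75.6 kcal/mol, the calculated barrier 75.2 kcal/mol; they part by 0.4 kcal/mol: inside the margin.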